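Begin at the reactant end of the path, before any bond has started to change, and look at what you have on the board: `C[C:7](C#N)=[N+:4]=[N-:8].N#C[C:9]#[C:1]C#N>>C[C@:7]1(C#N)[N:4]=[N:8][C:1](C#N)=[C:9]1C#N`. As drawn, from left to right, this step is a 1,3-dipolar cycloaddition of a diazo compound to an alkyne.

What are the two molecules? The diazo compound is `C[C:7](C#N)=[N+:4]=[N-:8]`. Follow its chain of three atoms: C7, N4, N8. C7 is a carbon with a methyl group and a cyano group on it, and a double bond joins it to N4. N4 carries the formal positive charge. N8, the terminal nitrogen, carries the formal negative charge, and a double bond joins it to N4 as drawn. The alkyne is `N#C[C:9]#[C:1]C#N`. Its triple bond runs between C9 and C1, and each of those two carbons bears one cyano group. Swap C9 and C1 and you get the same molecule.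

Which atoms meet? The two ends of the chain, C7 and N8, each meet one carbon of the alkyne. C7-C9 forms, and N8-C1 forms: two new bonds, one at each end of the chain. And what happens to the bonds already there? C7-N4 drops to a single bond. C9-C1 drops to a double bond. N4-N8 stands as a double bond in both drawn structures, and the formal charges on N4 and N8 are gone in the product. No bond breaks as drawn.

Now read the product, `C[C@:7]1(C#N)[N:4]=[N:8][C:1](C#N)=[C:9]1C#N`. The atoms C7, N4, N8, C1 and C9 make up a five-membered ring, with one double bond between N4 and N8 and another between C1 and C9. What sits on that ring? C7 keeps its methyl group and its cyano group, and it now has four different neighbours, drawn with a defined configuration. C1 and C9 keep their cyano groups, one each. N4 and N8 carry no substituent. So three cyano groups stand on three adjacent ring carbons: C7, C9 and C1.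

Between those two ends of the path lies the saddle point, where the reacting atoms, C7, N4, N8, C1 and C9, form a ring of five atoms.

Counted from the complex of the two partners, the energies are electronic, at B3LYP-D3(BJ)/def2-SVP in the gas phase; how far a bond has come is measured by the share made of its change in Wiberg bond order from end to end of the path. 15.5 kcal/mol up to the saddle point, -34.7 kcal/mol from end to end of the path. The saddle point in numbers: C7-C9 2.21 Å (bond order 0.30) and N8-C1 2.29 Å (bond order 0.25). On the mean the two forming bonds have come 27% of their way at the saddle point; the 233 steps of its class computed alike show a median of 27%, eight of ten between 23% and 30%: this step lies inside that span. Halved at the median of their reaction energies, -44.0 kcal/mol, these steps show a median of 25% at the saddle points of the more downhill half and of 28% in the other half: in this class the bonds have come less far at the saddle points of the more downhill steps; this step is of the less downhill half. From class to class: of the 87 classes computed alike, the third whose median reaction energies are the most downhill (-107.9 kcal/mol to -31.5 kcal/mol) has its classes' saddle points at a median of 27%, the middle third 39%, the third at the uphill end (-9.5 kcal/mol to +39.7 kcal/mol) 51%; this step's class, at -44.0 kcal/mol, is of the first third; for related steps textbooks know this direction, the more downhill the earlier the saddle point, as the Hammond postulate. Within 4 points of the median of this step's class: there lie eight of ten or more of its steps, and so much a next step of the class has to allow for; less far the more downhill that next step is. On the same geometries the more reliable ωB97M-V/def2-TZVP puts this step's reaction energy about 9 kcal/mol lower than B3LYP-D3(BJ)/def2-SVP does, which would make it about -44 kcal/mol. At ωB97M-V/def2-TZVP the median reaction energy for this step's class would be about -49 kcal/mol in place of -44.0 kcal/mol.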